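A: How far have the two new bonds come at the top of the climb in this reaction, and how high is that top?

B: Let us read the drawing before anything else. `C[C:4]#[N+:3][N-:5]c1ccc(F)cc1.COC(=O)[C:9]#[N:1]>>COC(=O)[c:9]1[n:5](-c2ccc(F)cc2)[n:3][c:4](C)[n:1]1` As drawn, from left to right, this step is a 1,3-dipolar cycloaddition of a nitrile imine to a cyano group. Partner A is `C[C:4]#[N+:3][N-:5]c1ccc(F)cc1`, which bears N3, C4 and N5, and partner B is `COC(=O)[C:9]#[N:1]`, which bears N1 and C9. In partner A, C4 carries a methyl group and is triply bonded to N3; N3 is joined to N5, and N5 carries the fluorinated benzene ring. In partner B, C9 carries the ester group and is triply bonded to N1. The bonds that must form are C4-N1 and N5-C9. The product holds a ring of five atoms, three of them nitrogen.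

So there are questions to put in turn. How long are the new bonds at the saddle point? How far have they come there? Which partner gives up electrons? What does it cost to distort each partner?

Take the geometry now. The optimised saddle point has a single imaginary frequency of 318i cm-1 and lengths of 2.11 Å for C4-N1 and 2.30 Å for N5-C9 at the transition state. For comparison, the closed ring has a C4-N1 distance of 1.36 Å at the product end of the path and an N5-C9 distance of 1.37 Å.

To say how far a bond has come, we need a convention: the charges are IAO charges and the bond orders are of Wiberg's kind, in the IAO basis, at B3LYP-D3(BJ)/def2-SVP. At the saddle point the calculation has C4-N1 with a bond order of 0.27 at the transition state and N5-C9 with a bond order of 0.19. For the triple bonds of the two partners, it has C4-N3 with a bond order of 2.13 and N1-C9 with a bond order of 2.60. The two forming bonds have made 18% of their change in bond order on average, and this is an early transition state.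

Now the electrons: partner A has given up 0.12 e of charge at the transition state, and partner B has taken up 0.12 e of charge at the transition state.

Next come the energies, and for these the level is ωB97M-V/def2-TZVP//B3LYP-D3(BJ)/def2-SVP in the gas phase, the energies are given in enthalpy and a barrier is counted from the complex of the two partners, unless something else is named. Bending partner A takes 13.5 kcal/mol of electronic energy to distort partner A into its transition-state shape at B3LYP-D3(BJ)/def2-SVP in the gas phase. Partner B needs 2.3 kcal/mol of electronic energy to distort partner B into its transition-state shape at B3LYP-D3(BJ)/def2-SVP in the gas phase. Once distorted, the partners meet with an electronic interaction energy of -19.1 kcal/mol between the two distorted partners at the transition state at B3LYP-D3(BJ)/def2-SVP in the gas phase.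

And the height of the climb? The computed path has a barrier that comes to 9.6 kcal/mol in enthalpy above the complex of the two partners at ωB97M-V/def2-TZVP//B3LYP-D3(BJ)/def2-SVP in the gas phase. The path runs in one stage, and it ends with a -73.9 kcal/mol reaction energy in enthalpy between the minima at the two ends of the path at ωB97M-V/def2-TZVP//B3LYP-D3(BJ)/def2-SVP in the gas phase.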